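`C[S@+:4]([CH2-:9])[CH2:6][CH2:1]c1ccccc1F`

Notes for later, read straight off the drawing. S4 is a positive sulfur with a methyl group on it, and next to it sits C9, a methylene carbon with a formal negative charge. C6 is the chain methylene on S4, and its neighbour C1 is a benzylic carbon that holds H1 and an ortho-fluorophenyl ring.

The step as drawn: `C[S@+:4]([CH2-:9])[CH2:6][CH2:1]c1ccccc1F>>C[S:4][CH3:9].Fc1ccccc1[CH:1]=[CH2:6]`.

The step drawn here, read from left to right, is an alpha',beta elimination of a free sulfonium ylide over five centres, the ylide carbon taking the beta hydrogen, giving an alkene and a sulfide.

The left side is one molecule, `[CH2-:9][S@@+:4](C)[CH2:6][CH2:1]c1ccccc1F`, with a net charge of zero and a defined configuration drawn at S4. The right side has two molecules: dimethyl sulfide, `C[S:4][CH3:9]`, and ortho-fluorostyrene, `[CH2:6]=[CH:1]c1ccccc1F`. The five centres are C9, S4, C6, C1 and H1.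

On the product side H1-C9 is the new bond, and it turns C9 into a methyl carbon. H1-C1 is gone, and C6-S4 is gone as well. C1-C6 rises to a double bond, with C1 as the vinyl carbon on the ring and C6 as the terminal methylene end. S4 is a neutral sulfur in the sulfide, bearing two methyl groups, and its drawn stereocentre is gone. C9 has lost its formal negative charge.

The class is one in which one molecule becomes two; the geometries, the harmonic frequencies and the energies all come from one level, B3LYP-D3(BJ)/def2-SVP in the gas phase; the two reaction energies told here are taken between the separate, relaxed molecules of the two sides, as the product side's energy less the reactant side's. A correction of -1.1 kcal/mol leads from this step's reaction energy of -33.2 kcal/mol in electronic energy to -34.3 kcal/mol with zero-point energy. The correction is a change in zero-point energy, the energy that every vibration keeps even at absolute zero: where one molecule splits, some of its vibrations turn into translation and rotation of the two parts, which takes from the product side's zero-point energy. Leaving the class aside and counting all 8,144 computed steps in which one molecule becomes two, none larger than 24 non-hydrogen atoms, the median of the corrections is -3.8 kcal/mol and four in five fall between -5.0 kcal/mol and -2.4 kcal/mol; without a class to go by, the estimate is the electronic reaction energy less 3.8 kcal/mol, give or take 1.4 kcal/mol. The 50 steps counted for this class have their median correction at -1.2 kcal/mol, and four in five of the corrections lie between -1.7 kcal/mol and -1.0 kcal/mol; this step lies inside that range. With the class known, take 1.2 kcal/mol off a further step's electronic reaction energy to get the one with zero-point energy, with a margin of 0.5 kcal/mol (how far that range reaches from its median); what the margin covers is the correction's spread, not the error of a reaction energy. This step by the coarser rule: -37.0 kcal/mol, against -34.3 kcal/mol from the calculation, a gap of 2.7 kcal/mol, outside that rule's margin of 1.4 kcal/mol. By the class's median, -33.2 kcal/mol less 1.2 kcal/mol, the estimate for this step is -34.4 kcal/mol: a gap of 0.1 kcal/mol to the computed -34.3 kcal/mol, inside the class's margin of 0.5 kcal/mol; the nearer estimate is the class's.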